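Which bonds change between the named atoms in `CC(=O)[CH2:9][C@H:2](c1ccccc1)[O:4][C:6](C)=[O:8]>>CC(=O)/[CH:9]=[CH:2]/c1ccccc1.C[C:6](=[O:4])[OH:8]`, and how high is the barrier of this step? As drawn, C2 bears a phenyl ring, one hydrogen and the ester oxygen O4, and it is a stereocentre. Its neighbour C9 is a methylene carbon that bears H9, a second hydrogen and an acetyl group, and it lies between C2 and the ketone carbonyl carbon. O4 joins C2 to C6, the carbonyl carbon of an acetate group, and C6 also bears a methyl group and the doubly bonded O8. The step drawn here, read from left to right, is an ester pyrolysis (syn elimination of an acid from a carboxylic or carbonic ester).

One molecule, a ketone and an acetate ester in one chain, stands on the left; an enone and acetic acid stand on the right. Two bonds break: H9-C9 and C2-O4. One bond forms: H9-O8. C9-C2 rises to a double bond, O4-C6 rises to a double bond, and C6-O8 drops to a single bond. All six changes belong to this one step. At the saddle point the reacting atoms H9, O8, C6, O4, C2 and C9 form a ring of six atoms, with the ketone carbonyl group s-cis to the forming C9-C2 double bond. No bond of the phenyl ring, the acetyl group or the methyl group on C6 stands among the changes. New in the enone is the double bond C9-C2, drawn trans: C9 now bears the acetyl group and one hydrogen, and C2 bears the phenyl ring and one hydrogen. New in acetic acid is the hydroxyl group, with the former H9 on O8, and O4 is now the carbonyl oxygen.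

B3LYP-D3(BJ)/def2-SVP, gas phase, for energies, geometries and harmonic frequencies alike; in this class one molecule passes through the saddle point, and both barriers count from the reactant at its lowest located minimum. Added here is the change in zero-point energy, the energy that a molecule's vibrations keep even at absolute zero. The barrier goes from 35.4 kcal/mol in electronic energy to 30.9 kcal/mol with zero-point energy: by -4.5 kcal/mol. In the 208 reactions counted for this class the median correction is -4.7 kcal/mol, four in five from -5.1 kcal/mol to -4.2 kcal/mol. A margin of 0.5 kcal/mol around the electronic barrier less 4.7 kcal/mol took in at least four in five of these reactions: keep it for a further reaction. For this reaction the median correction gives 30.7 kcal/mol, the computed barrier 30.9 kcal/mol: a gap of 0.2 kcal/mol, inside the margin.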